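Student: In `C[C:8](=[C:7](N)N)/[C:3](O)=[CH:1]\C>>C[C:8]1=[C:3](O)[CH:1](C)[C:7]1(N)N`, which bonds among C1, C3, C7 and C8 have to be made and broken, and how high is the barrier?

Tutor: A carbon-carbon bond forms, a carbon-carbon single bond becomes a double bond and two carbon-carbon double bonds become single bonds: this step and the other members of its class, steps that start from one molecule, taken from a public data set and computed anew, share this pattern of bonds. The class takes in which changing bonds share an atom and leaves out all else in a structure; in size the members go up to 10 non-hydrogen atoms. Here the bond to be made is C7-C1, and it joins the two ends of a chain of four carbons, C1, C3, C8 and C7, in an open-chain diene. No bond breaks outright. C3-C1 drops to a single bond, C7-C8 drops to a single bond, and C3-C8 rises to a double bond. In the reactant, C1 carries one hydrogen and a methyl group, C3 a hydroxyl group, C8 a methyl group, and C7 two amino groups. At the saddle point the reacting atoms form a ring of four atoms. The product holds a new four-membered carbon ring, closed by C7-C1, with its one double bond at C3-C8. In that ring C7 is a saturated carbon bearing both amino groups, C1 is a saturated carbon bearing its hydrogen and methyl group, C3 bears the hydroxyl group on the double bond, and C8 bears the methyl group on the double bond.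

Geometries from B3LYP-D3(BJ)/def2-SVP; on them electronic energies in the gas phase, barriers from the minimum at the reactant end of the path. Between M06-2X/def2-TZVP and ωB97M-V/def2-TZVP this step's barrier moves by -1.9 kcal/mol: from 44.4 kcal/mol to 42.5 kcal/mol. The class's own record, 388 steps computed alike: a median move of -1.5 kcal/mol, eight of ten from -1.9 kcal/mol to -1.1 kcal/mol: this step lies at the lower edge of that span. Take the barrier at M06-2X/def2-TZVP of a next step computed alike and add the median of its class; the barrier at ωB97M-V/def2-TZVP should lie within 0.4 kcal/mol of that: of the steps counted, eight of ten or more bear that out. Left as it stands, this step's 44.4 kcal/mol at M06-2X/def2-TZVP lies 1.9 kcal/mol from its barrier at ωB97M-V/def2-TZVP; once the median is added the distance is 0.4 kcal/mol (the sum: 42.9 kcal/mol): within the allowance. The 388 steps counted include this step.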